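`C[C:7]([CH:4]=[CH2:9])=[CH2:5].Fc1ccc(C[CH:2]=[O:6])cc1`

Six atoms make up the ring in which the bonds change: C5, C7, C4 and C9 of the diene `C[C:7]([CH:4]=[CH2:9])=[CH2:5]`, and C2 and O6 of the aldehyde `Fc1ccc(C[CH:2]=[O:6])cc1`. The diene has its methyl group on C7, and its two open ends are the methylene carbons C5 and C9. The aldehyde brings the carbon C2, which carries the fluorobenzyl group, and the oxygen O6.

Which end of the diene meets which end of the aldehyde? That is the fork. In the para paths the new bonds are C9-C2 and C5-O6, as drawn for the exo para path: `C[C:7]([CH:4]=[CH2:9])=[CH2:5].Fc1ccc(C[CH:2]=[O:6])cc1>>C[C:7]1=[CH:4][CH2:9][C@@H:2](Cc2ccc(F)cc2)[O:6][CH2:5]1`. In the meta paths the new bonds are C5-C2 and C9-O6, as drawn for the exo meta path: `C[C:7]([CH:4]=[CH2:9])=[CH2:5].Fc1ccc(C[CH:2]=[O:6])cc1>>C[C:7]1=[CH:4][CH2:9][O:6][C@@H:2](Cc2ccc(F)cc2)[CH2:5]1`. On every one of these paths C4-C7 rises to a double bond. C9-C4 drops to a single bond, C7-C5 drops to a single bond, and C2-O6 drops to a single bond.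

Each pairing goes by two names, exo and endo. That comes to four paths: exo para, endo meta, exo meta and endo para. The meta paths end in one drawn structure, `C[C:7]1=[CH:4][CH2:9][O:6][C@@H:2](Cc2ccc(F)cc2)[CH2:5]1`. The para paths end in `C[C:7]1=[CH:4][CH2:9][C@@H:2](Cc2ccc(F)cc2)[O:6][CH2:5]1` on the exo path and `C[C:7]1=[CH:4][CH2:9][C@H:2](Cc2ccc(F)cc2)[O:6][CH2:5]1` on the endo path, drawn with opposite configuration at C2. These are mirror images, and the hand drawn is arbitrary: each path gives both enantiomers.

Bond orders are Wiberg bond orders in the IAO basis, at B3LYP-D3(BJ)/def2-SVP. Three questions stay open. How far have the new bonds come at each transition state? What barrier does each path have? Where do the four transition states differ from one another?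

Take the exo para path, with C9 meeting C2 and C5 meeting O6. The optimised structure has C9-C2 at 2.05 Å and C5-O6 at 2.06 Å at the transition state of the exo para path. On average the two forming bonds stand at 41% of their change in bond order. That structure shows a synchronicity of 0.86 at the transition state of the exo para path.

The endo meta path brings the other pairing, C5 with C2 and C9 with O6. The computed geometry has C5-C2 at 2.03 Å and C9-O6 at 2.07 Å at the transition state of the endo meta path. On average the two forming bonds stand at 41% of their change in bond order. The same geometry shows a synchronicity of 0.82 at the transition state of the endo meta path.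

The exo meta path keeps that pairing under its other name. The saddle point has C5-C2 at 2.03 Å and C9-O6 at 2.10 Å at the transition state of the exo meta path. On average the two forming bonds stand at 40% of their change in bond order. This saddle point shows a synchronicity of 0.80 at the transition state of the exo meta path.

The endo para path returns to C9 with C2 and C5 with O6. In the calculation its structure has C9-C2 at 2.01 Å and C5-O6 at 2.08 Å at the transition state of the endo para path. On average the two forming bonds stand at 42% of their change in bond order. That structure shows a synchronicity of 0.82 at the transition state of the endo para path.

What barrier does each path come to from the shared start? Energies are given in electronic energy at ωB97M-V/def2-TZVP//B3LYP-D3(BJ)/def2-SVP in the gas phase and a barrier is counted from the separated molecules, unless something else is named. In rising order of the barrier in electronic energy above the separated molecules at ωB97M-V/def2-TZVP//B3LYP-D3(BJ)/def2-SVP in the gas phase: the exo meta path, 24.2 kcal/mol, and the endo meta path, 24.6 kcal/mol, and the endo para path, 24.8 kcal/mol, about the same; the exo para path, 26.4 kcal/mol. The four paths span a range of 2.2 kcal/mol between the lowest and the highest value of the barrier in electronic energy above the separated molecules at ωB97M-V/def2-TZVP//B3LYP-D3(BJ)/def2-SVP in the gas phase in the series.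

How do the other three paths stand against the exo meta path? The barrier in electronic energy above the separated molecules at ωB97M-V/def2-TZVP//B3LYP-D3(BJ)/def2-SVP in the gas phase of the endo meta path and that of the exo meta path lie 0.4 kcal/mol apart, which counts as about the same. The exo meta path and the endo meta path lie too close to name a winner. The barrier in electronic energy above the separated molecules at ωB97M-V/def2-TZVP//B3LYP-D3(BJ)/def2-SVP in the gas phase of the endo para path and that of the exo meta path lie 0.6 kcal/mol apart, which counts as about the same. The barrier in electronic energy above the separated molecules at ωB97M-V/def2-TZVP//B3LYP-D3(BJ)/def2-SVP in the gas phase of the exo para path lies 2.2 kcal/mol above that of the exo meta path.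

Where on the path does each transition state stand? The transition state is central in all four paths.

Which of the two new bonds has come further on the exo meta path? At the transition state of the exo meta path, C9-O6 is less advanced than C5-C2. And on the endo para path? At the transition state of the endo para path, C9-C2 is further along than C5-O6.

And the products of the four paths? In rising order of the reaction energy in electronic energy between the separate, relaxed molecules of the two sides at ωB97M-V/def2-TZVP//B3LYP-D3(BJ)/def2-SVP in the gas phase: the endo meta path, -29.2 kcal/mol, and the endo para path, -29.1 kcal/mol, and the exo meta path, -29.0 kcal/mol, and the exo para path, -28.8 kcal/mol, about the same. The gap between the mirror-image products of the para paths can only come from the conformers computed.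

Last come the barriers at the level that produced the geometries. The calculation arrives at a 19.6 kcal/mol barrier in electronic energy above the separated molecules at B3LYP-D3(BJ)/def2-SVP in the gas phase on the exo para path and an 18.7 kcal/mol barrier in electronic energy above the separated molecules at B3LYP-D3(BJ)/def2-SVP in the gas phase on the endo meta path. Beside these stand a 17.8 kcal/mol barrier in electronic energy above the separated molecules at B3LYP-D3(BJ)/def2-SVP in the gas phase on the exo meta path and a 17.6 kcal/mol barrier in electronic energy above the separated molecules at B3LYP-D3(BJ)/def2-SVP in the gas phase on the endo para path.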